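How high is the barrier of this ring closure, and how much does the figure depend on the setting of the calculation?

Begin with the groups in the drawing: `C=C/[CH:4]=[N+:3](\C)[CH2-:7].C[Se][CH:1]=[CH2:5]>>C=C[C@@H:4]1[N:3](C)[CH2:7][C@@H:1]([Se]C)[CH2:5]1`. On the left stands a chain of three atoms, C4, N3 and C7. C4 carries a vinyl group and is drawn with a double bond to N3. N3, the middle atom, carries a methyl group and a formal plus charge. C7 is a methylene end with a formal minus charge. So both ends of the chain are carbons, and the two formal charges stand on neighbouring atoms, N3 and C7.

The second partner is an alkene with two carbons, C1 and C5. C1 carries a methylselanyl group, attached through selenium, and C5 is a bare methylene end.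

Now pair the ends as the product has them. The vinyl-bearing C4 meets the methylene end C5, and the methylene end C7 meets the selenium-bearing C1. Two bonds form in this one step, C4-C5 and C7-C1. C4-N3 drops to a single bond, and so does C5-C1. Walk around the product and you count a five-membered ring: N3, C7, C1, C5, C4. Nitrogen keeps its methyl group, C4 keeps the vinyl group with its double bond as drawn, and C1 keeps the methylselanyl group, with C5 standing between these two carbons. Both C4 and C1 are stereocentres in the product as drawn.

At the transition state, the reacting atoms form a ring of five atoms, and the arrangement is exo. With the step laid out, we can turn to its height.

Energies are electronic, at B3LYP-D3(BJ)/def2-SVP; the barrier is counted from the complex of the two partners; each number in a solvent rests on single points at the gas-phase geometries and is set against the gas phase; 0.5 kcal/mol or less counts as about the same. For the step drawn above, the calculation gives a barrier of 1.7 kcal/mol in the gas phase. For acetonitrile, the conductor-like model raises the barrier by 0.4 kcal/mol; SMD raises it by 0.4 kcal/mol: both count as about the same as in the gas phase. For toluene, the conductor-like model raises the barrier by 0.2 kcal/mol; SMD raises it by 0.2 kcal/mol: both count as about the same as in the gas phase. Between the two solvents in the conductor-like model the barrier differs by 0.2 kcal/mol, which counts as about the same. By charge is meant the IAO charge. The labelled atoms are C4, N3 and C7 of the three-atom chain and C1 and C5 of the alkene; C4-C5 and C7-C1 form, while C4-N3 and C5-C1 drop to single bonds. Signs aside, the labelled atoms bear about as much charge at the transition state as at the reactant end of the path. Take 100 steps computed alike whose labelled atoms bear about as much charge, signs aside, at the transition state: acetonitrile in the conductor-like model lowers the barrier in 51 of them, leaves it about the same in 33 and raises it in 16; this step is among the 33 with about the same barrier; in SMD acetonitrile leaves this step's barrier about the same.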